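`C/[CH:1]=[CH:4]/[CH:2]=[CH2:6].C=C[CH:5]=[O:7]`

The bonds of this reaction change in a ring of six atoms at the transition state: C1, C4, C2 and C6 of one molecule, and C5 and O7 of the other. The approach of the two molecules is endo.

The diene is `C/[CH:1]=[CH:4]/[CH:2]=[CH2:6]`, an open chain of five carbons with two double bonds separated by one single bond. C1 and C4 share one of these double bonds, and C2 and C6 share the other. C6 is an unsubstituted methylene end. C1, at the opposite end of the diene, carries the methyl group and one hydrogen. C4 and C2, the inner carbons, each carry one hydrogen. The second molecule is `C=C[CH:5]=[O:7]`, acrolein, an aldehyde. Its carbonyl carbon C5 carries one hydrogen and a vinyl group, and it is doubly bonded to the oxygen O7. The double bond of the vinyl group stands outside the ring of reacting atoms.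

Two bonds form in this step: C6-C5 forms between the methylene end of the diene and the carbonyl carbon, and C1-O7 forms between the methyl-bearing end and the carbonyl oxygen. C5-O7 drops to a single bond. C6-C2 and C4-C1 each drop to a single bond, and C2-C4 rises to a double bond.

The product is `C=C[C@@H]1CC=C[C@H](C)O1`, a dihydropyran: a six-membered ring that holds one oxygen and one carbon-carbon double bond. Its labelled form is `C=C[C@@H:5]1[CH2:6][CH:2]=[CH:4][C@H:1](C)[O:7]1`. Going round this ring from O7, the atoms run C1, C4, C2, C6, C5 and back to O7. The methyl group stays on C1 and the vinyl group stays on C5, with its double bond intact, so both substituted carbons are ring neighbours of O7. C6 is now a ring methylene between C2 and C5. C1 and C5 are both stereocentres as drawn.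

As drawn, this reaction is a hetero-Diels-Alder reaction of a diene with a heterodienophile; a card of that class is counted over 33 such reactions that we have computed ourselves, each with a path that joins its two ends; all of them are computed here along the path that takes the endo approach, and pair butadiene or a 1-substituted open-chain diene with an aliphatic aldehyde. At ωB97M-V/def2-TZVP//B3LYP-D3(BJ)/def2-SVP in the gas phase, all energies are electronic; a barrier counts from the separated molecules. On the card the middle eight tenths of the barriers run from 22.6 kcal/mol to 29.4 kcal/mol, around a median of 26.2 kcal/mol. The card's test on itself: each member is left out in turn and given the median of the others; the mean absolute error is 2.4 kcal/mol, and 55% of the estimates lie within two kcal/mol. The card's estimate for this reaction, made without it, comes to 26.4 kcal/mol. The barrier from the calculation itself is 24.6 kcal/mol. That lies inside the span of the card's middle eight tenths. The estimate missed by 1.8 kcal/mol, too high; that is smaller than the card's mean error of 2.4 kcal/mol. At the saddle point, for C6-C5 eight of ten of the card's reactions have 1.99 Å to 2.15 Å, the card estimates 2.06 Å, and the calculation gives 2.06 Å; for C1-O7 eight of ten of the card's reactions have 1.87 Å to 2.05 Å, the card estimates 1.97 Å, and the calculation gives 1.99 Å. By how far its bonds have changed, this is a central transition state.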